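What is the ring of atoms in which the bonds change? At the saddle point the reacting atoms form a ring of six, and its members have to be named before anything else can be asked. Take the reaction as drawn: `C[c:7]1o[c:8](C)[cH:6][cH:5]1.c1coc(C[CH:9]=[O:2])c1>>C[C@@:7]12O[C@@:8](C)([CH:6]=[CH:5]1)[O:2][C@@H:9]2Cc1ccco1`. In `C[c:7]1[cH:5][cH:6][c:8](C)o1`, the carbons C7 and C8 each carry a methyl group and are joined through the ring oxygen, while C5 and C6 connect them on the other side. In `[O:2]=[CH:9]Cc1ccco1`, the aldehyde carbon C9 carries O2 and a methylene group that leads on to a separate ring. The members of the ring are C7, C5, C6, C8, O2 and C9.

What must change among them? Two bonds form, C7-C9 and C8-O2. C9-O2 drops to a single bond, C7-C5 and C6-C8 each drop to a single bond, and C5-C6 rises to a double bond. The step drawn here, read from left to right, is a hetero-Diels-Alder reaction of a diene with a heterodienophile.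

The saddle point, exo in shape, and the minima on both sides were optimised at B3LYP-D3(BJ)/def2-SVP, and each other level named here is a single point on those geometries. A sceptic now has three things to ask. How much does the barrier depend on the level? How high is it at each one? Which sign does the reaction energy carry at each one?

One convention comes ahead of any energy: the setting, unless another is named: electronic energy, B3LYP-D3(BJ)/def2-SVP, the gas phase, with a barrier measured from the separated molecules.

The dependence on the level comes ahead of the heights. Set against B3LYP-D3(BJ)/def2-SVP, PBE0-D3(BJ)/def2-TZVP//B3LYP-D3(BJ)/def2-SVP moves the barrier, counted from the separated molecules, by 0.9 kcal/mol: the two values count as about the same; both barriers are in electronic energy in the gas phase. The remaining level faces the same test: set against B3LYP-D3(BJ)/def2-SVP, ωB97M-V/def2-TZVP//B3LYP-D3(BJ)/def2-SVP moves the barrier, counted from the separated molecules, by 0.9 kcal/mol: the two values count as about the same; both barriers are in electronic energy in the gas phase.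

Now for the heights themselves, taken in that order. With the saddle point and the minima on both sides kept as optimised at B3LYP-D3(BJ)/def2-SVP, the barrier in electronic energy above the separated molecules in the gas phase comes to 20.4 kcal/mol at B3LYP-D3(BJ)/def2-SVP, 19.5 kcal/mol at PBE0-D3(BJ)/def2-TZVP and 21.3 kcal/mol at ωB97M-V/def2-TZVP.

That leaves the sign of the reaction energy, which has to be read level by level. The geometry's own level has a reaction energy of 2.4 kcal/mol in electronic energy between the separate, relaxed molecules of the two sides at B3LYP-D3(BJ)/def2-SVP in the gas phase. The next single point brings a reaction energy of -2.1 kcal/mol in electronic energy between the separate, relaxed molecules of the two sides at PBE0-D3(BJ)/def2-TZVP//B3LYP-D3(BJ)/def2-SVP in the gas phase. The remaining one brings a reaction energy of -3.2 kcal/mol in electronic energy between the separate, relaxed molecules of the two sides at ωB97M-V/def2-TZVP//B3LYP-D3(BJ)/def2-SVP in the gas phase.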